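Here is the step, with the starting form on the left and the final form on the right: `[RhH:4]<-1(<-[P](C(C)(C)C)(C(C)(C)C)C(C)(C)C)(<-[CH2:1]=[CH:5]1c1nc2c(c(n1)[C@](O)(c1ccc(OC)cc1)C)cccc2)(<-[C-]#[O+])<-[C-:2]#[O+]>>[Rh:4]([C@@H:5]([CH3:1])c1nc(c2c(n1)cccc2)[C@](C)(O)c1ccc(cc1)OC)(<-[C-]#[O+])(<-[C-:2]#[O+])<-[P](C(C)(C)C)(C(C)(C)C)C(C)(C)C`. The source of the coordinates and energies is a neural network potential, OrbMol v2. An arrow in the drawing shows a ligand atom that lends electrons to the metal, and arrows from neighbouring carbons stand for one side-on hold. Begin at the methoxy group on the far benzene ring and walk inward. That ring hangs on a carbon that also carries a hydroxyl and a methyl group, and this carbon sits on a ring with two nitrogens, fused to a second benzene ring. The carbon between those two nitrogens carries C5, and C5 with C1 makes the alkene, which Rh4 holds side-on. At the metal the walk ends. In the starting complex Rh4 bears tri-tert-butylphosphine and two carbon monoxide ligands. H4 sits on Rh4 as well. The step is a hydride shift from rhodium to the end carbon of a bound alkene. As drawn, C1-H4 forms, and Rh4-H4 and Rh4-C1 break. In the final drawing Rh4 keeps the phosphine and both carbon monoxide ligands and holds C5 by a single bond. C5 now stands between the ring with two nitrogens and a methyl group, C1, which carries the former H4.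

The drawing leaves some things open. How does the alkene lie against the bond from Rh4 to H4? How far do the atoms travel on the way over? How many conformers and ligand arrangements stand behind the barrier?

The alkene starts turned across the bond from Rh4 to H4 and must line up on the way. Take the moving hydrogen first. In the starting form Rh4-H4 is 1.54 Å, at the top of the barrier 1.61 Å. C1-H4 runs from 1.52 Å at the top of the barrier to 1.09 Å in the final form. Now the alkene carbons. In the starting form C5-C1 is 1.38 Å, at the top of the barrier 1.42 Å, in the final form 1.53 Å. Rh4-C5 comes to 2.23 Å at the top of the barrier, and at the top of the barrier Rh4-C1 stands at 2.26 Å. At the top of the barrier the angle C5-Rh4-H4 comes to 73°, and at the top of the barrier the angle Rh4-H4-C1 comes to 92°. The carbon monoxide labelled C2 stays on the metal throughout. In the starting form Rh4-C2 is 1.93 Å, at the top of the barrier 2.00 Å.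

OrbMol v2 approximates ωB97M-V/def2-TZVPD; a small network taught at that level on like steps corrected the electronic energies. Zero-point energy is not part of the electronic energies, and a hydrogen moves in this step. Counting starts at the first minimum, in gas-phase electronic energy. The path from there crosses a saddle point 9.0 kcal/mol above the start. The barrier comes from a single starting conformer. Forms with the ligands rearranged were not computed. The second minimum sits 6.7 kcal/mol below the first.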